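The question: in `C=[C:1]=[CH:4][N:9](C)[C:3](C)=O>>C=[C:1]([C:3](C)=O)/[CH:4]=[N:9]/C`, with C3-C1 to be made and N9-C3 to be broken, what is each molecule, what changes at the labelled atoms, and what margin belongs on the barrier of a further step of its class?

Sorted by what happens to the bonds, this step stands with steps that start from one molecule, from two public data sets, recomputed at one level, in which likewise a carbon-carbon bond forms, a carbon-nitrogen bond breaks, a carbon-nitrogen single bond becomes a double bond and a carbon-carbon double bond becomes a single bond. The sorting looks at the changing bonds and at which of them share an atom, at nothing beyond in the molecule; the members hold up to 10 non-hydrogen atoms.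

The reactant is an allene: a terminal methylene carbon is double-bonded to the central carbon C1, and C1 is double-bonded to C4. C4 bears one hydrogen and the nitrogen N9. N9 is an amide nitrogen with three substituents: C4, a methyl group and C3. C3 is the carbonyl carbon of an acetyl group, and it bears the oxygen and a methyl group. C3-C1 forms, and N9-C3 breaks. N9-C4 rises to a double bond, and C4-C1 drops to a single bond. At the saddle point C1, C3, N9 and C4 form a ring of four atoms. The product is an open-chain compound with a ketone and an imine: C1 now bears the acetyl group, N9 is the imine nitrogen, double-bonded to C4 and carrying its methyl group, and C3 is a ketone carbon bonded to two carbons.

Measured from the minimum at the reactant end of the path, the two barriers share one level, B3LYP-D3(BJ)/def2-SVP, which also gave geometries and harmonic frequencies; the gas counts as ideal, 1 atm, 298.15 K; in this class one molecule passes through the saddle point. A Gibbs free energy of activation adds to the electronic barrier the changes in zero-point energy, thermal enthalpy and, times minus the temperature, entropy. A correction of -0.7 kcal/mol leads from this step's barrier of 43.4 kcal/mol in electronic energy to 42.7 kcal/mol in free energy. -1.7 kcal/mol is the median correction over 194 of the class's steps, and -3.4 kcal/mol to -0.6 kcal/mol holds four in five of them; the step told here lies inside that range. An estimate for a further step of the class: its electronic barrier with 1.7 kcal/mol taken off, give or take 1.7 kcal/mol; at least four counted steps in five bear that out. The rule's answer for this step is 41.7 kcal/mol, the calculated barrier 42.7 kcal/mol; they part by 1.0 kcal/mol: inside the margin.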